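`[CH2:4]=[S+:9][O-:5].O=C(c1ccco1)[CH:8]=[CH2:1]`

The ring where the bonds change has five atoms at the saddle point, C4, S9, O5, C8 and C1, in the reaction `[CH2:4]=[S+:9][O-:5].O=C(c1ccco1)[CH:8]=[CH2:1]>>O=C(c1ccco1)[C@H:8]1[O:5][S:9][CH2:4][CH2:1]1`. The transition state is endo, with the carbonyl group s-trans to the reacting C1-C8 double bond.

Three of those atoms belong to one small molecule. C4 is a methylene carbon double-bonded to S9, and S9 carries O5, with a formal plus on sulfur and a formal minus on oxygen. Sulfur stands in the middle of that chain of three. The other two atoms, C8 and C1, are the vinyl carbons of the second reactant. C1 is the terminal methylene, and C8 carries the carbonyl group, whose carbon is joined to a furan ring.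

Which ends meet? Read it off the product: C4 is bonded to C1, and O5 is bonded to C8. So C4-C1 forms and O5-C8 forms, two new bonds in the same step, and the chain of three closes onto the two vinyl carbons. C4-S9 drops to a single bond, and C1-C8 drops to a single bond. S9-O5 is drawn single on both sides of the arrow, and the product as drawn carries no formal charges.

Walk round the product ring: C8 to O5, O5 to S9, S9 to C4, C4 to C1, C1 back to C8. Oxygen and sulfur are neighbours in it. No hydrogen moves: C4 and C1 keep two each, and C8 keeps one. Every atom of both reactants ends up in the product. C8 is a stereocentre in the product, drawn with one configuration, and the furan ring stays as drawn.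

Each number in a solvent rests on single points at the gas-phase geometries, in electronic energy at B3LYP-D3(BJ)/def2-SVP, and is set against the gas phase; the barrier is counted from the complex of the two partners; up to 0.5 kcal/mol counts as about the same. The calculation gives this step a barrier of 12.4 kcal/mol in the gas phase. In acetonitrile the conductor-like model lowers the barrier by 0.2 kcal/mol and SMD lowers it by 1.1 kcal/mol: the first counts as about the same as in the gas phase. In toluene the conductor-like model lowers the barrier by 0.1 kcal/mol and SMD lowers it by 0.9 kcal/mol: the first counts as about the same as in the gas phase. O5 ends up between S9 and C8 in the drawn product. Acetonitrile and toluene leave the barrier about where the other does, 0.1 kcal/mol apart, both in the conductor-like model. C8 is the ring atom that carries the carbonyl side chain with the furan ring. By charge is meant the IAO charge. The labelled atoms are C4, S9 and O5 of the sulfur-bearing reactant and C1 and C8 of the vinyl group, and the bonds that change at them are C4-C1, O5-C8, C4-S9, C1-C8 and S9-O5, the last in its computed bond order, though it is drawn single on both sides. At the transition state the labelled atoms bear 0.42 e less charge, signs aside, than at the reactant end of the path. In every 100 steps computed alike whose labelled atoms bear over 0.10 e less charge, signs aside, at the transition state, acetonitrile in the conductor-like model lowers the barrier in 30, raises it in 35 and leaves it about the same in 35: this step belongs to the 35 with about the same barrier; in SMD acetonitrile lowers this step's barrier. With the geometries unchanged, a better level, ωB97M-V/def2-TZVP, gives this step a gas-phase barrier of 21.4 kcal/mol.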